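`Clc1ccc([CH:1]=[N+:5]=[N-:2])cc1.COC(=O)C[C:9]#[CH:8]`

Study notes on one step. Two bonds have to be made, C1-C9 and N2-C8, and the drawing marks none as broken outright. C1-N5 drops to a single bond, and C9-C8 goes from triple on the left to double on the right. The whole step as drawn: `Clc1ccc([CH:1]=[N+:5]=[N-:2])cc1.COC(=O)C[C:9]#[CH:8]>>COC(=O)C[C:9]1=[CH:8][N:2]=[N:5][C@H:1]1c1ccc(Cl)cc1`. The step drawn here, read from left to right, is a 1,3-dipolar cycloaddition of a diazo compound to an alkyne.

Reading the left side. C1 carries the para-chlorophenyl ring and one hydrogen, and it is double-bonded to N5. N5 is double-bonded in turn to the terminal N2, with the formal plus charge on N5 and the formal minus charge on N2. So C1, N5 and N2 make a chain of three atoms, and both new bonds land on the two ends of that chain. In the alkyne, C8 is the terminal carbon with its hydrogen, and C9 carries the methylene group that leads to the methyl ester.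

Reading the right side. C1 goes to C9 and N2 goes to C8, so a five-membered ring closes. It runs C1, C9, C8, N2, N5 and back to C1. The ester arm stays on C9, the aryl ring stays on C1, and the hydrogen stays on C8. N5 takes on no new partner.

One convention for these notes: unless the sentence names something else, read every energy as electronic energy at B3LYP-D3(BJ)/def2-SVP in the gas phase and every barrier as measured from the complex of the two partners. For the bonds, the bond orders are of Wiberg's kind, in the IAO basis.

Along the path now, from the reactant end. The atoms to watch are C1 and C9 in one pair, N2 and C8 in the other. 25% into the stretch of the path in which the bonds change, the electronic energy at B3LYP-D3(BJ)/def2-SVP in the gas phase stands at 18.4 kcal/mol above the complex of the two partners; C1-C9 is 2.36 Å long (bond order 0.20), N2-C8 is 2.32 Å long (0.20).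

Where does the transition state lie? The transition state comes at 33% of the stretch of the path in which the bonds change.

How high is that point? The calculation gives a barrier that comes to 19.2 kcal/mol in electronic energy above the complex of the two partners at B3LYP-D3(BJ)/def2-SVP in the gas phase. Beside it stands a barrier that comes to 21.8 kcal/mol in electronic energy above the complex of the two partners at ωB97M-V/def2-TZVP//B3LYP-D3(BJ)/def2-SVP in the gas phase.

Is this transition state early or late? Early or late is judged here by the bond orders: on average the two forming bonds have come 27% of their way at the transition state (early under 40%, late over 60%), which makes it early; the place on the way, in per cent of the stretch, is a second measure. The path runs in one stage.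

Back to the same two pairs of atoms, C1 with C9 and N2 with C8. 75% into the stretch of the path in which the bonds change, the electronic energy at B3LYP-D3(BJ)/def2-SVP in the gas phase stands at 10.4 kcal/mol below the complex of the two partners; C1-C9 is 1.76 Å long (bond order 0.83), N2-C8 is 1.83 Å long (0.80). At 75% of that stretch the path is not yet at its end: the energy there lies 32.9 kcal/mol above the minimum at the product end of the path. Across the step the computed result is a -43.3 kcal/mol reaction energy in electronic energy between the minima at the two ends of the path at B3LYP-D3(BJ)/def2-SVP in the gas phase.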